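Exam question: follow the step `COC[C:8][N:9](C)C.CC[SiH3:1]>>CC[SiH2:1][C@@H:8](COC)[N:9](C)C` along its path from the reactant end to the product end, and say what the bonds and the energy do.

At the reactant end stand two molecules. The first is `COC[C:8][N:9](C)C`: C8 has two neighbours, N9, which carries two methyl groups, and a methylene carbon, which leads through an oxygen atom to a further methyl group. The second is `CC[SiH3:1]`: Si1 carries an ethyl group and three hydrogen atoms, and H1 is the one of these that moves. C8 carries no hydrogen atom at this end, and no bond joins it to Si1. On the other side of the arrow stands `CC[SiH2:1][C@@H:8](COC)[N:9](C)C`. There C8 has four neighbours, namely Si1, the former H1, N9 and the methylene carbon, and Si1 keeps its ethyl group and two hydrogen atoms. With these four different neighbours C8 is a stereocentre, and the product is drawn as one configuration. N9 stands on C8 on both sides of the arrow, and so does the methylene carbon. Two bonds form, C8-Si1 and C8-H1, and one breaks, Si1-H1. All three run among the same three atoms, C8, Si1 and H1. As drawn, from left to right, this step is an insertion of a singlet carbene into the Si-H bond of a hydrosilane. The drawing leaves open how high the barrier stands, where the transition state lies and in what order the bonds change.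

Unless something else is named, barriers are counted from the complex of the two partners and given in electronic energy, in the gas phase, at B3LYP-D3(BJ)/def2-SVP. The charges are IAO charges and the bond orders are of Wiberg's kind, in the IAO basis. The three bonds to watch are C8-Si1, C8-H1 and Si1-H1. In the calculation, the point at 24% of the stretch of the path in which the bonds change has an electronic energy at B3LYP-D3(BJ)/def2-SVP in the gas phase of 5.2 kcal/mol above the complex of the two partners, with 2.55 Å for C8-Si1 (bond order 0.21), 2.28 Å for C8-H1 (0.05), 1.50 Å for Si1-H1 (0.89).

Where does the transition state lie? The transition state comes at 64% of the stretch of the path in which the bonds change. The climb to it comes out as an 8.2 kcal/mol barrier at B3LYP-D3(BJ)/def2-SVP in the gas phase, in electronic energy, above the complex of the two partners. Beside that stands a 9.2 kcal/mol barrier at ωB97M-V/def2-TZVP//B3LYP-D3(BJ)/def2-SVP in the gas phase, in electronic energy, above the complex of the two partners. How far have the bond changes come there? Judged by how far the bond changes have come at the transition state, 36% on average (under 40% early, over 60% late), the transition state is early; the per cent of the stretch says where it lies on the way, which is another measure. Which of the two new bonds has come further at that point? At the transition state, C8-H1 is less advanced than C8-Si1. And how does Si1-H1 stand against C8-Si1? C8-Si1 is further along than Si1-H1 at the transition state.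

Do C8-Si1 and C8-H1 change together or one after the other along the path? Along the path C8-H1 lags behind C8-Si1. C8-Si1 is half changed at 59% of the stretch of the path in which the bonds change, and C8-H1 is half changed at 77% of that stretch. The path has a single stage. What of Si1-H1, the bond that breaks? Along the path Si1-H1 and C8-H1 change together, and Si1-H1 is half changed at 73% of the stretch of the path in which the bonds change.

Then H1 is the atom to look at: in the computed path, the point at 74% of the stretch of the path in which the bonds change has an electronic energy at B3LYP-D3(BJ)/def2-SVP in the gas phase of 6.8 kcal/mol above the complex of the two partners, with 2.04 Å for C8-Si1 (bond order 0.63), 1.65 Å for C8-H1 (0.38), 1.66 Å for Si1-H1 (0.47).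

The path goes on beyond the point at 74% of that stretch: the energy there is still 56.1 kcal/mol above the minimum at the product end of the path. The calculation gives a reaction energy of -49.3 kcal/mol at B3LYP-D3(BJ)/def2-SVP in the gas phase, in electronic energy, between the minima at the two ends of the path.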